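Two bonds have to break in the step `CO[C:4]1=[CH:10][C@H:3]2[O:5][C:8](=O)[C@@H:9]1[C:7](C)=[C:2]2SC>>CO[c:4]1[cH:10][cH:3][c:2](SC)[c:7](C)[cH:9]1.O=[C:8]=[O:5]`: C9-C8 and C3-O5. The step drawn here, read from left to right, is a retro-Diels-Alder loss of carbon dioxide from the bicyclic adduct of a 2-pyrone and an alkyne. No new connection has to be made: every pair of atoms bonded on the right is already bonded on the left.

The reactant is a bicycle built on a six-membered carbon ring. C3 and C9 are the bridgeheads, and the bridge between them consists of O5 and C8, with a doubly bonded oxygen on C8. C4 bears the methoxy group, C7 the methyl group and C2 the methylthio group, and C4-C10 and C7-C2 are drawn as double bonds. On the right, the six ring carbons form a benzene ring that keeps those three groups. O5 and C8 leave as carbon dioxide, and O5-C8 rises to a double bond. The interest lies at the two bridgeheads: C3 must part from O5, and C9 from C8.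

The drawing leaves open how high the barrier is, where the transition state lies on the path, and how C9-C8 and C3-O5 share the work. The reaction can now be followed from the reactant end of the path to the product end. Throughout, unless something else is named, an energy here is an electronic energy at B3LYP-D3(BJ)/def2-SVP in the gas phase, and a barrier is counted from the minimum at the reactant end of the path. Bond orders are Wiberg bond orders in the IAO basis.

Where on the path does the transition state lie? The transition state lies at 35% of the stretch of the path in which the bonds change. The atoms to look at there are C9, C8, C3 and O5. 35% into the stretch of the path in which the bonds change, the electronic energy at B3LYP-D3(BJ)/def2-SVP in the gas phase stands at 13.2 kcal/mol above the minimum at the reactant end of the path; C9-C8 is 1.71 Å long (bond order 0.70), C3-O5 is 1.96 Å long (0.42).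

How high is the barrier at that point? The calculation gives a barrier in electronic energy above the minimum at the reactant end of the path at B3LYP-D3(BJ)/def2-SVP in the gas phase that comes to 13.2 kcal/mol. Beside it stands a barrier in electronic energy above the minimum at the reactant end of the path at ωB97M-V/def2-TZVP//B3LYP-D3(BJ)/def2-SVP in the gas phase that comes to 17.8 kcal/mol.

How far have the two breaking bonds come at the transition state? The two breaking bonds have made 38% of their change in bond order at the transition state, on average: by that measure (under 40% early, over 60% late) it is early; where it lies on the way, in per cent of the stretch, is another measure.

Do C3-O5 and C9-C8 change together or one after the other? Along the path C3-O5 changes before C9-C8. C3-O5 is half changed at 33% of the stretch of the path in which the bonds change. C9-C8 is half changed at 55% of that stretch. The path has a single stage.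

The next place to read lies beyond the barrier, again at C9-C8 and C3-O5. 97% into the stretch of the path in which the bonds change, the electronic energy at B3LYP-D3(BJ)/def2-SVP in the gas phase stands at 20.9 kcal/mol below the minimum at the reactant end of the path; C9-C8 is 2.37 Å long (bond order 0.09), C3-O5 is 2.44 Å long (0.02). At 97% of that stretch the path is not yet at its end: the energy there lies 26.0 kcal/mol above the minimum at the product end of the path. The step comes with a -46.9 kcal/mol reaction energy in electronic energy between the minima at the two ends of the path at B3LYP-D3(BJ)/def2-SVP in the gas phase.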